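How high is the barrier to turning the amide over in this molecule? Here is the drawing: `[C@H]1(C(=O)N(C)CCN1C)c1ccc(cc1)Nc1nc(cn(c1=O)C)-c1c[c:3]([c:6](cc1)C#N)[NH:7][C:4]([c:5]1cc2c(s1)CCCC2)=[O:1]`. The bond that moves is C4-N7. C4 is the carbonyl carbon and carries, through C5, a thiophene ring fused to a saturated carbocycle. N7 carries H7 and, through C3, an aryl ring with a nitrile on C6. The pyrazinone and piperazinone rings lie at the other end of the molecule.

The motion is a rotation around the bond from carbon to nitrogen of an N-aryl amide. In the form it leaves C3 stands on the side of O1, and in the form it reaches H7 does. OrbMol v2 (a neural network potential) produced both energies and geometries.

The forecaster took the starting form for the usual secondary amide, with the aryl ring lying almost in the amide plane, an ortho ring hydrogen touching O1 weakly and the nitrile on C6 lending a mild attraction to H7. In the end form the forecaster saw the cyanoaryl and thiophene rings forced onto one side of the amide, where they had to twist away from each other, giving up conjugation and the contact to O1, and judged that form the less stable, with the dipoles also worse aligned in the gas phase. The barrier, the forecaster reasoned, came from breaking the donation of nitrogen into the carbonyl, and it ought to be lower than in a plain alkyl amide. The electron-poor ring already drew on the nitrogen lone pair and the electron-rich thiophene fed the carbonyl, and both weakened the partial double bond. At the saddle the forecaster pictured the lone pair turning toward the aryl ring for further stabilisation. C4-N7 was then to lose its double-bond character and stretch, with the nitrogen puckering somewhat.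

Energies come first. Gas-phase electronic energy is meant, counted from the first minimum. The path crosses a saddle point 13.5 kcal/mol above the start. The path was followed from one starting conformer. Counted from the start, the final form is 3.5 kcal/mol higher. The final form then faces a return barrier of 10.0 kcal/mol. The forecast of 15.0 kcal/mol for the barrier came out 1.5 kcal/mol too high. On the end minus the start the forecaster named 4.5 kcal/mol, which is 1.0 kcal/mol too high.

Now the geometry. C4-N7 goes from 1.37 Å in the form it leaves to 1.45 Å at the transition state and to 1.38 Å in the form it reaches. The guess for the axis at the transition state, 1.43 Å, proved 0.02 Å too short. Read the torsions as a pair, one for each neighbour of N7. In the form it leaves the torsion O1-C4-N7-H7 is about 180°, at the transition state 74°, in the form it reaches about 15°. The dihedral angle O1-C4-N7-C3 moves from about 0° in the form it leaves to -65° at the saddle point and to about -160° in the form it reaches. At the transition state C3 and H7 straddle the carbonyl plane and lean toward O1. The total of the bond angles around N7 moves from 360° through about 345° at the saddle to 360°.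

The neighbouring bonds take part as well. A turn about C4-C5 comes with the motion. At the saddle point C4-C5 measures 1.46 Å; it is 1.48 Å in the form it leaves and 1.48 Å in the form it reaches. On the aryl side, look at the torsion along the bond to the ring. The departure from flat about C3-N7 is about 5° in the form it leaves, about 20° in the transition structure and about 30° in the form it reaches.

The numbers above carry the stamp of their source. The potential imitates ωB97M-V/def2-TZVPD. Keep one limit in mind when you look at the nitrogen. Just one of the two paths over the top was calculated.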